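The first structure is `N[C:8](=[CH2:5])[C:4](N)(N)[C-:9]=[NH2+:3]`, or without labels `C=C(N)C(N)(N)[C-]=[NH2+]`. Read it as drawn. C4 is a carbon with four single bonds: two to amino groups and two to carbon neighbours. One of these neighbours is C8, which bears an amino group and a double bond to the methylene carbon C5. The other neighbour is C9, which is drawn with a negative formal charge, with two neighbours only, and with a double bond to N3, a nitrogen drawn positive.

What does the opening step change? In step 1 C9-C8 forms and C4-C8 breaks. Set side by side, the drawings show the group built on C8 attached to C4 in the reactant and to C9 in the product. That is a shift between two neighbouring carbons. Two drawn bonds beside it change as well: C9-C4 rises to a double bond, and C9-N3 drops to a single bond. Both formal charges are gone in the product.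

A drawing shows the two sides and says nothing on the point between them. What has to be known there is where C8 stands against its two carbon partners. At the saddle point C4, C8 and C9 form a ring of three atoms, with N3 outside it. How long are the two changing sides of that ring? The optimised structure has C4-C8 at 1.85 Å and C9-C8 at 1.89 Å at the saddle point of step 1.

A length is one measure. How much bonding goes with it is a question of its own, and it needs a definition: charges are IAO charges and bond orders are Wiberg bond orders in the IAO basis, at B3LYP-D3(BJ)/def2-SVP on the data set's geometries. On that scale the calculation finds a bond order of 0.51 for C4-C8 at the saddle point of step 1 and a bond order of 0.44 for C9-C8. What of the two bonds that keep their atoms and change in kind? For these the computed values are a bond order of 1.18 for C9-C4 and a bond order of 1.32 for C9-N3.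

The product side of this step is `N[C:8](=[CH2:5])[C:9](=[C:4](N)N)[NH2:3]`, plainly `C=C(N)C(N)=C(N)N`. Its carbon skeleton is an open chain of C5, C8, C9 and C4. Double bonds are drawn at both outer positions, and the single bond between them is C9-C8, the new bond of this step. C4 carries two amino groups, C9 carries N3 as an amino group, and C8 keeps its own. The drawing has no ring and no formal charge.

Which of several like atoms carries a label into the next step is our convention, no finding; otherwise an atom keeps its label throughout.

Now the second step. What can an open chain with C5 and C4 as its terminal carbons do? In step 2 C4-C5 forms. That bond joins the two terminal carbons, and the product holds a ring of four carbons. The drawn double bonds relocate: C9-C4 drops to a single bond, C8-C5 drops to a single bond, and C9-C8 rises to a double bond.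

Again the drawings are silent on the point in between. At the saddle point the reacting atoms form a ring of four atoms. How wide is the gap that closes it? The saddle point shows C4-C5 at 2.21 Å at the saddle point of step 2. Across that gap the computed structure carries a bond order of 0.48 for C4-C5. Around the other three sides of the ring stand a bond order of 1.15 for C9-C4, a bond order of 1.46 for C9-C8 and a bond order of 1.24 for C8-C5.

The last structure is `N[C:8]1=[C:9]([NH2:3])[C:4](N)(N)[CH2:5]1`, plainly `NC1=C(N)C(N)(N)C1`. It is a ring of four carbons with one double bond. Each carbon of that double bond bears an amino group, a third ring carbon bears two amino groups, and the fourth is a methylene group.

From the first structure to the last, by the labels: C9-C8 and C4-C5 are there at the end and were not at the start; C4-C8 was there at the start and is not at the end.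

The structures say which bonds change and nothing about cost. How high does each saddle point stand, and where does each product lie? What kind of energy is meant, and whose numbers are they?

All energies here are electronic energies, without zero-point or thermal corrections, at B3LYP-D3/TZVP in the gas phase; a barrier counts from the molecule before its step, optimised on its own. The RGD1 data set reports no path followed from any of these saddle points at a DFT level: it tied each to its reaction by a trained classifier; the energies, at B3LYP-D3/TZVP, are the set's; the bond orders and charges, at B3LYP-D3(BJ)/def2-SVP on its geometries, are ours. The data set lists step 1 in the opposite direction: there the side told here as the reactant is listed as the product, and the barrier told here is counted from the data set's own energies of the saddle point and of that side.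

The numbers do not say that a molecule would take this road: the data set holds each step as an entry of its own, and the joining is ours: one entry's product is the next entry's reactant, and its energies in the two entries agree within 0.05 kcal/mol. Step by step, in kcal/mol from the starting molecule, a minus sign for below: barrier 26.0, saddle point 26.0, product -42.4; barrier 43.3, saddle point 0.9, product -20.0.

How is a height made from one step's numbers? The product of step 1 lies 42.4 kcal/mol below the starting molecule; step 2's barrier is 43.3 kcal/mol; so its saddle point lies 0.9 kcal/mol above the starting molecule. Which point stands on top? The highest point of this chain is the saddle point of step 1, 26.0 kcal/mol above the starting molecule. What is the greatest rise between any point and a saddle point that comes behind it? The largest rise from a point of this chain to a later saddle point is 43.3 kcal/mol, from the product of step 1 to the saddle point of step 2. Where does the last structure lie? This chain ends 20.0 kcal/mol below the starting molecule. What may then be said of the two steps against each other? Step 2 has the largest barrier, 43.3 kcal/mol, which is also the largest rise to any later saddle point: judged by electronic energy, it is the slowest step of this chain. The slowest step of this chain is not its highest point: step 2 has the largest barrier, and the highest point is the saddle point of step 1.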